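Which groups sit on or next to the reacting atoms in `C[C:3](C)=[C:1]=O.C[C:2]#[CH:7]>>C[C:3]1(C)[C:1](=O)[CH:7]=[C:2]1C`?

The step drawn here, read from left to right, is a [2+2] cycloaddition of a ketene with an alkyne to a cyclobutenone.

What does the ketene `C[C:3](C)=[C:1]=O` carry at its reacting atoms? C3, its outer carbon, bears two methyl groups and no hydrogen, and a double bond joins it to C1. C1 bears no group of carbon beyond C3: its second double bond runs to the oxygen atom, and the carbon-oxygen bond is a double bond in the product as well.

What does the alkyne `[CH:7]#[C:2]C` carry? C2 bears one methyl group. C7, at the other end of the triple bond, bears one hydrogen. The two ends of this alkyne differ by that methyl group.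

Which bonds change? Two bonds form, both between the two molecules. C3-C2 joins the ketene carbon with the two methyl groups to the alkyne carbon with the methyl group. C1-C7 joins the carbon that bears the oxygen to the alkyne carbon that bears the hydrogen. C3-C1 drops to a single bond. C7-C2 is a triple bond in the alkyne and a double bond in the product. No bond breaks outright.

What is new in the product `C[C:2]1=[CH:7][C:1](=O)[C:3]1(C)C`? A ring of four carbon atoms stands there, closed by the two new bonds. C3 keeps its two methyl groups as a ring member, C1 is now a ring carbonyl carbon, and C7 and C2, with their hydrogen and methyl group, share the one carbon-carbon double bond of the ring.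

On geometries from B3LYP-D3(BJ)/def2-SVP throughout: electronic energies in the gas phase, with barriers from the separated molecules. 19.8 kcal/mol at B3LYP-D3(BJ)/def2-SVP, 27.1 kcal/mol at ωB97M-V/def2-TZVP: this step's barrier moves by +7.3 kcal/mol between the two. Among the 51 steps of its class computed alike the median move is +6.7 kcal/mol; between +5.7 kcal/mol and +7.8 kcal/mol lie eight of ten: this step lies inside that span. A next step of this class computed alike: its barrier at B3LYP-D3(BJ)/def2-SVP plus the class's median, give or take 1.1 kcal/mol, is what to expect at ωB97M-V/def2-TZVP: it held in eight of ten or more of these steps. This step's own sum, 26.5 kcal/mol, misses its barrier at ωB97M-V/def2-TZVP by 0.6 kcal/mol: within the allowance; with nothing added the two barriers lie 7.3 kcal/mol apart; this step is one of the 51 steps counted.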